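`COC(=O)[c:4]1[n:8][n:9][n:1](-c2cc(F)cc(F)c2)[n:7]1`

A methyl ester group, joined through its carbonyl carbon, sits on C4 of the reactant, and a phenyl ring with two fluorine atoms, each meta to the point of attachment, sits on N1. The reaction as drawn is `COC(=O)[c:4]1[n:8][n:9][n:1](-c2cc(F)cc(F)c2)[n:7]1>>COC(=O)[C:4]#[N+:7][N-:1]c1cc(F)cc(F)c1.[N:8]#[N:9]`. The step drawn here, read from left to right, is a loss of dinitrogen from a 2-substituted tetrazole to a nitrile imine. The reactant ring has five members, C4, N8, N9, N1 and N7 in that order, and C4 is its one carbon atom. N7 lies between C4 and N1, while N8 and N9 are neighbours, with N8 bonded to C4 and N9 bonded to N1. Two ring bonds break, C4-N8 and N1-N9, and these breaks divide the ring into a two-atom fragment and a three-atom fragment. The two-atom fragment, N8 and N9, is the neutral dinitrogen molecule, in which N9-N8 is drawn as a triple bond. The three-atom fragment is the open chain of C4, N7 and N1 in the other product. In that product, C4-N7 is drawn as a triple bond, N7 carries a formal positive charge and N1 carries a formal negative charge. No bond on the product side joins two atoms that were apart in the ring. C4 is two-coordinate in the chain, bonded to N7 and to the carbonyl carbon of the ester group. N1, at the other end of the chain, is also two-coordinate, bonded to N7 and to a carbon of the fluorinated phenyl ring. One set of geometries, optimised at B3LYP-D3(BJ)/def2-SVP, serves both levels; a reaction energy is the difference between the separate, relaxed molecules of the two sides; all energies are electronic energies in the gas phase. At B3LYP-D3(BJ)/def2-SVP this step's reaction energy is 16.6 kcal/mol; at B3LYP-D3(BJ)/def2-TZVP it is 9.6 kcal/mol; the shift is -7.0 kcal/mol. Among the 274 steps counted for this class, shifts run from -7.6 kcal/mol to -6.4 kcal/mol in eight cases of ten, with a median of -7.1 kcal/mol; this step is among those counted and lies inside that span. With a further step of this class in hand, the class's rule gives its reaction energy at B3LYP-D3(BJ)/def2-TZVP as the one at B3LYP-D3(BJ)/def2-SVP less 7.1 kcal/mol, usually to within 0.7 kcal/mol (how far the span above reaches from its median); the margin is on the shift between the two levels alone, not on how accurate either level is. This step by the rule: 16.6 kcal/mol less 7.1 kcal/mol comes to 9.5 kcal/mol; the value computed at B3LYP-D3(BJ)/def2-TZVP is 9.6 kcal/mol, 0.1 kcal/mol away, inside the margin.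

How often such an estimate holds was counted on some computed cases of the class; for further cases it may hold less often.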